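`c1ccc(-[c:6]2[cH:4][cH:3]o[cH:9]2)cc1.FC[CH:7]=[O:1]`

Student: What does it do to this reaction when the group on C6 is a methoxy group in place of a phenyl group?

Tutor: Begin with what stays the same. Both reactions use the same aldehyde, `[O:1]=[CH:7]CF`, with its fluoromethyl group on C7, and both use the same five-membered ring, which holds one oxygen and the carbons C3, C4, C6 and C9. Here is the phenyl reaction as drawn: `c1ccc(-[c:6]2[cH:4][cH:3]o[cH:9]2)cc1.FC[CH:7]=[O:1]>>FC[C@H:7]1[C@@H:3]2O[C@@H:9]([C:6](c3ccccc3)=[CH:4]2)[O:1]1`. Read the labels across the arrow. C3 and C9 are the two ring carbons bonded to the ring oxygen. C7 reaches C3 and O1 reaches C9, so two bonds form, C3-C7 and C9-O1, and a bridge of C7 and O1 spans the ring. C7-O1 drops to a single bond, and C4-C6 rises to a double bond.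

Now the one change. The phenyl member starts from `c1ccc(-[c:6]2[cH:4][cH:3]o[cH:9]2)cc1`, the methoxy member from `CO[c:6]1[cH:4][cH:3]o[cH:9]1`. The group stands on C6, which takes part in neither new bond. C6 is bonded to C9, though, and C9 receives O1. C3, the other ring carbon that gains a bond, is reached from C6 through C4. That leaves three questions. Does the barrier shift with the group? Do the new bonds come equally far? What differs at the atom next to the group?

Take the barrier. Here the level is ωB97M-V/def2-TZVP//B3LYP-D3(BJ)/def2-SVP in the gas phase, energies are told in electronic energy and a barrier is measured from the separated molecules, save where something else is named. In the calculation, from the methoxy member to the phenyl member the barrier in electronic energy above the separated molecules at ωB97M-V/def2-TZVP//B3LYP-D3(BJ)/def2-SVP in the gas phase goes down by 1.3 kcal/mol, from 20.7 kcal/mol to 19.4 kcal/mol.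

Now look at each transition state, one member beside the other. The charges are IAO charges and the bond orders are of Wiberg's kind, in the IAO basis, at B3LYP-D3(BJ)/def2-SVP. The transition state is central in both members.

The group stands next to C9. The next bond to ask about is C9-O1, then C3-C7. How far has each come in the phenyl member and in the methoxy member, and what charges do C3, C7 and O1 carry there? The two members are about the same in the share of its change in bond order that C3-C7 has made, the share of its change in bond order that C9-O1 has made, the charge on C3, the charge on C7 and the charge on O1, all at the transition state. Set the two new bonds against each other in one member: at the transition state of the methoxy member, C9-O1 is less advanced than C3-C7.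

Where does each reaction end? The calculation has it that the reaction energy in electronic energy between the separate, relaxed molecules of the two sides at ωB97M-V/def2-TZVP//B3LYP-D3(BJ)/def2-SVP in the gas phase for the methoxy member, -6.5 kcal/mol, is lower than that for the phenyl member, -2.9 kcal/mol. A second computed pair of barriers belongs beside the first: the barrier in electronic energy above the separated molecules at B3LYP-D3(BJ)/def2-SVP in the gas phase for the methoxy member, 18.2 kcal/mol, and that for the phenyl member, 17.4 kcal/mol, are about the same.

That leaves C9, the atom bonded to C6 and receiving O1. What charge does it carry at each transition state? The charge on C9 at the transition state of the phenyl member, 0.18 e, is more positive than that at the transition state of the methoxy member, 0.13 e.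

Does the charge on C9 go along with the barrier in this pair?

In this pair the lower barrier in electronic energy above the separated molecules at ωB97M-V/def2-TZVP//B3LYP-D3(BJ)/def2-SVP in the gas phase goes with the more positive charge on C9 at the transition state.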